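`CC(C)(C)c1cs[c:9]([N:3]=[N+:2]=[N-:4])[n:6]1>>CC(C)(C)c1cs[c:9]2[n:3][n:2][n:4][n:6]12`

`FC(F)(F)c1cs[c:9]([N:3]=[N+:2]=[N-:4])[n:6]1>>FC(F)(F)c1cs[c:9]2[n:3][n:2][n:4][n:6]12`

Each of the two reactions drawn here, read from left to right, is an azide-tetrazole ring closure.

Same in the tert-butyl member and the trifluoromethyl member: a thiazole ring in which C9 stands between the sulfur and the ring nitrogen N6, with an azide chain on C9. The chain runs N3, N2, N4: N3 is bonded to C9, N2 carries the formal plus charge, and the terminal N4 carries the formal minus charge. The new bond is N6-N4, the one bond that forms in each reaction. Nothing breaks as drawn: C9-N3, N2-N4 and C9-N6 are all still present in the product. The new ring runs C9, N3, N2, N4, N6, and the formal charges are gone. Each product is a neutral bicyclic molecule, with a tetrazole ring fused to the thiazole. The rings share C9-N6.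

One group differs. It sits on the ring carbon bonded to N6, so that carbon stands next to an atom that gains a bond, and the group itself is one atom further off. In the tert-butyl member this group is tert-butyl; in the trifluoromethyl member it is trifluoromethyl. The remaining ring carbon, between that carbon and the sulfur, carries hydrogen in both.

A gap is called only where it is larger than 1.0 kcal/mol; all barriers here are electronic energies in the gas phase; the two barriers have the same kind of zero: the reactant at its lowest located minimum; each structure is the one optimised at B3LYP-D3(BJ)/def2-SVP, whatever the level of its energy.

The tert-butyl member's barrier stands at 24.4 kcal/mol and the trifluoromethyl member's at 27.1 kcal/mol at B3LYP/def2-SVP, a gap of 2.7 kcal/mol with the tert-butyl member as the lower.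

At B3LYP-D3(BJ)/def2-SVP the calculation gives 23.3 kcal/mol for the tert-butyl member and 26.4 kcal/mol for the trifluoromethyl member: the tert-butyl member has the lower barrier, by 3.1 kcal/mol.

Between B3LYP/def2-SVP and B3LYP-D3(BJ)/def2-SVP the two barriers move by -1.1 kcal/mol (the tert-butyl member) and -0.7 kcal/mol (the trifluoromethyl member); the trifluoromethyl member's barrier less the tert-butyl member's makes a gap of +2.7 kcal/mol before the change and of +3.1 kcal/mol after, a move of 0.4 kcal/mol.

With 424 pairs of 368 reactions of this class counted, the same change of level moves a barrier by 0.6 kcal/mol in the median and a pair's gap by 0.1 kcal/mol, sizes without sign; eight of ten gaps move by 0.1 kcal/mol or less; 86 of the pairs have a gap that is called at B3LYP/def2-SVP: at B3LYP-D3(BJ)/def2-SVP the order is kept in 79 of these, turned round in none and too close to call in 7; the count takes in this pair too.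

With a further pair of the class in view, take the gap at B3LYP/def2-SVP as the estimate of the gap at B3LYP-D3(BJ)/def2-SVP, usually to within 0.1 kcal/mol; the barriers themselves move at least twice as far: 0.6 kcal/mol in the median against 0.1 kcal/mol; these numbers leave aside how near either level comes to the truth.

This pair's own move of the gap, 0.4 kcal/mol, lies beyond the 0.1 kcal/mol that covers eight cases of ten; the tert-butyl member has the lower barrier at B3LYP/def2-SVP and at B3LYP-D3(BJ)/def2-SVP alike: the order holds.

How often such an estimate holds was counted on some computed cases of the class; for further cases it may hold less often.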